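The forecaster thought at once of a four-center ring closure between a triple bond and a carbonyl group. The reactants are `C[C:4]#[CH:8]` and `O[CH:9]=[O:2]`, and the product is the four-membered ring `C[C:4]1=[CH:8][O:2][CH:9]1O`.

Which bonds change? The drawn structures give the list. C4-C9 forms and C8-O2 forms, so a ring of four atoms closes. The triple bond of the alkyne is drawn as a double bond in the product, and the carbonyl double bond is drawn as a single bond there. C4 bears the methyl group, C8 a hydrogen, and C9 the hydroxyl group.

How high would the barrier be? The forecaster reasoned that a closure of this kind with four electrons is orbitally disfavoured, so that the barrier should be high. It thought that the hydroxyl group could relieve part of the developing charge at the carbonyl carbon by lone-pair donation, which would trim the barrier slightly. The forecaster held that the nature of the product ring should add to the cost.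

How long would the two new bonds be at the saddle point? The forecaster argued that the carbonyl carbon should be the electrophilic end of the acid and its oxygen the nucleophilic end. It reasoned, probably mistakenly, that the methyl group would polarise the triple bond toward a close carbon-carbon contact (a methyl group tends to make the far carbon, C8, the nucleophilic end, not C4). The carbon-carbon distance was therefore expected to be the shorter of the two, and the carbon-oxygen distance was expected to be somewhat longer.

Where would the transition state stand between the two sides? The forecaster assumed that the reaction would be close to thermoneutral, so that the transition state should be central.

What does the geometry look like? The calculation gives C4-C9 at 1.93 Å and C8-O2 at 1.96 Å at the transition state.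

How much bonding is there in each contact? A word on the measure: the bond orders are of Wiberg's kind, in the IAO basis and the charges are IAO charges, at B3LYP-D3(BJ)/def2-SVP on the data set's geometries. The calculation finds C4-C9 with a bond order of 0.42 at the transition state and C8-O2 with a bond order of 0.34. The two old multiple bonds appear as C4-C8 with a bond order of 2.18 and C9-O2 with a bond order of 1.25. On how much of its change each new bond has made: C4-C9 has made 43% of its change in bond order, and C8-O2 has made 32% of its change in bond order. For the pair, on average the two forming bonds stand at 37% of their change in bond order, and the calculation gives a synchronicity of 0.86 at the transition state.

What are the energies? For all that comes next, energies are given in electronic energy at B3LYP-D3/TZVP in the gas phase, unless something else is named, and a barrier is counted from the separate reactants, each as the data set optimised it on its own. The energies are the RGD1 data set's own, at B3LYP-D3/TZVP; the set assigned the saddle point to this reaction with a trained classifier and reports no path followed from it at a DFT level; bond orders and charges are ours, at B3LYP-D3(BJ)/def2-SVP on the data set's geometries. The calculation gives a barrier of 56.0 kcal/mol in electronic energy at B3LYP-D3/TZVP in the gas phase (above the separate reactants, each as the data set optimised it on its own). Between the two sides it gives a reaction energy of 2.8 kcal/mol in electronic energy at B3LYP-D3/TZVP in the gas phase (between the molecules of the two sides, each as the data set optimised it on its own). For the way back it gives a reverse barrier of 53.2 kcal/mol in electronic energy at B3LYP-D3/TZVP in the gas phase (above the product as the data set optimised it on its own).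

What became of each guess? On the barrier, the blind forecast of 48.0 kcal/mol for the barrier in electronic energy at B3LYP-D3/TZVP in the gas phase (above the separate reactants, each as the data set optimised it on its own) came out 8.0 kcal/mol too low. On the carbon-carbon distance, the blind forecast of 1.98 Å for C4-C9 at the transition state came out 0.05 Å too long, which counts as a hit. On the carbon-oxygen distance, the forecast of 2.15 Å for C8-O2 came out 0.19 Å too long. On the place of the transition state, the blind forecast that the transition state would be central does not hold: the transition state is early.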